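`C[C:1]#[N+:8][CH2-:2].C[Si](C)(C)[C:7]#[CH:6]>>C[Si](C)(C)[C:7]1=[CH:6][C:1](C)=[N:8][CH2:2]1`

`C[C:1]#[N+:8][CH2-:2].O=[N+]([O-])c1ccc([C:7]#[CH:6])cc1>>C[C:1]1=[N:8][CH2:2][C:7](c2ccc([N+](=O)[O-])cc2)=[CH:6]1`

The two reactions shown share their class: either one, taken from left to right as drawn, is a 1,3-dipolar cycloaddition of a nitrile ylide to an alkyne.

Same in the trimethylsilyl member and the 4-nitrophenyl member: one left-hand molecule is the ylide, with a methyl group on C1, C1 triple-bonded to N8, and N8 bonded to the methylene end C2. C2 carries the formal negative charge, N8 the formal positive one. The other left-hand molecule in each member is a terminal alkyne, with hydrogen on C6 and the varied group on C7. The right-hand side is one molecule, built around a five-membered ring of C1, N8, C2, C7 and C6. Two bonds are new on that side, C1-C6 and C2-C7, the same two in both members. C6-C7, a triple bond on the left, is a double bond on the right. The triple bond between C1 and N8 is a double bond there too, and the formal charges on C2 and N8 are gone.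

The changed group sits directly on C7 on both sides, and C7 is an atom whose bonds change. In the trimethylsilyl member, the atom bonded to C7 is silicon, which bears three methyl groups. In the 4-nitrophenyl member, a benzene ring is bonded to C7 through one ring carbon, and the nitro group stands on the ring carbon opposite, away from the atoms whose bonds change.

Lower means further towards the negative; at 1.0 kcal/mol or less apart, two reaction energies are too close to call; a reaction energy is, for both members, the difference between the separate, relaxed molecules of the two sides, left-hand side subtracted from right-hand side; the structures of reactants and products were optimised once, at B3LYP-D3(BJ)/def2-SVP, and their harmonic frequencies come from that level too; only the kind of energy changes; level and medium stay B3LYP-D3(BJ)/def2-SVP and the gas phase; the conditions behind a free energy are an ideal gas at 1 atm for each molecule, and 298.15 K; two molecules end as one in both reactions: translation and rotation are given up for vibration, a loss of entropy that the free energy counts and the electronic energy does not.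

The trimethylsilyl member's reaction energy in electronic energy amounts to -87.9 kcal/mol, the 4-nitrophenyl member's to -95.0 kcal/mol, so that the 4-nitrophenyl member lies 7.1 kcal/mol lower.

In free energy, -69.9 kcal/mol is computed as the reaction energy of the trimethylsilyl member, -76.4 kcal/mol as that of the 4-nitrophenyl member; the difference comes to 6.5 kcal/mol, and the lower value belongs to the 4-nitrophenyl member.

The 4-nitrophenyl member's reaction energy less the trimethylsilyl member's equals the energy of an exchange on paper, in which the 4-nitrophenyl member's reaction runs forwards and the trimethylsilyl member's backwards.

Between electronic energy and free energy the shifts in reaction energy are +18.0 kcal/mol for the trimethylsilyl member, +18.6 kcal/mol for the 4-nitrophenyl member; the difference reads -7.1 kcal/mol in electronic energy and -6.5 kcal/mol in free energy and so changes by 0.6 kcal/mol.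

The count for this class covers 330 pairs built from 305 reactions: a reaction energy shifts by 19.2 kcal/mol in the median, a difference by 0.4 kcal/mol (sizes only); eight in ten differences change by 0.8 kcal/mol at most; a lower member can be named in electronic energy in 193 pairs: in free energy the same member is lower in 169, the other in none, and the call is too close in 24; this pair is one of the pairs counted for the class.

If a further pair from the class is to be judged, estimate the difference in free energy by the one in electronic energy; eight times out of ten the two lie within 0.8 kcal/mol; in 169 of the 193 ranked pairs the lower member stays the same; one reaction energy alone shifts by 19.2 kcal/mol in the median, at least double the 0.4 kcal/mol of a difference; the 0.8 kcal/mol reflects how the differences scatter, not how accurate the harmonic treatment is.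

This pair's own difference changes by 0.6 kcal/mol between the two settings, within the rule's 0.8 kcal/mol; and the 4-nitrophenyl member keeps the lower reaction energy from electronic energy to free energy.

How often such an estimate holds was counted on some computed cases of the class; for further cases it may hold less often.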